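`CC(=O)Oc1cccc([C:8]#[N+:4][S-:1])c1.Br[C:6]#[CH:9]>>CC(=O)Oc1cccc(-[c:8]2[n:4][s:1][cH:9][c:6]2Br)c1`

`CC(=O)Oc1cccc([C:8]#[N+:4][S-:1])c1.Cl[C:6]#[CH:9]>>CC(=O)Oc1cccc(-[c:8]2[n:4][s:1][cH:9][c:6]2Cl)c1`

The two reactions drawn here belong to one class: read from left to right, each is a 1,3-dipolar cycloaddition of a nitrile sulfide to an alkyne.

Both reactions start from the same nitrile sulfide. Its benzene ring carries an acetate ester group and, meta to that group, the dipole: C8 is bonded to the ring and joined by a triple bond to N4, which bears a formal positive charge, and N4 is bonded to S1, which bears a formal negative charge. The partner is a terminal alkyne in each case: bromoacetylene in the bromo member and chloroacetylene in the chloro member, with hydrogen on C9.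

In both reactions two bonds form, C8-C6 and S1-C9, and these join the ends of the dipole to the two alkyne carbons. No bond is drawn as breaking. C8-N4 and C6-C9, each drawn as a triple bond in the reactants, stand as ring bonds in the products.

The one group that is changed is the halogen atom on C6, bromine in the bromo member and chlorine in the chloro member. It sits directly on a reacting atom, at one end of the new bond C8-C6. The acetate ester group lies further off, on the benzene ring attached to C8.

Each product holds a five-membered isothiazole ring. That ring runs through C8, N4, S1, C9 and C6, and its halogen stands next to the carbon that bears the benzene ring.

Both kinds of energy are asked on one set of geometries, optimised at B3LYP-D3(BJ)/def2-SVP, with the harmonic frequencies from there; no lower barrier is named where the two lie within 1.0 kcal/mol; the barriers are told at B3LYP-D3(BJ)/def2-SVP, in the gas phase, all of them; both members' barriers are counted from the separated molecules; a free energy here means 298.15 K and an ideal gas at 1 atm for every molecule; from two separated molecules a barrier in free energy also counts the free motion that is lost when the two move as one at the saddle point, which the electronic energy leaves out.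

In electronic energy one finds a barrier of 7.7 kcal/mol for the bromo member and of 8.0 kcal/mol for the chloro member; with 0.3 kcal/mol between the two, the barriers are too close to call.

In free energy, the bromo member has a barrier of 18.3 kcal/mol and the chloro member one of 19.5 kcal/mol; between the two lies a gap of 1.2 kcal/mol, the bromo member being the lower.

Going from electronic energy to free energy, the barrier of the bromo member moves by +10.6 kcal/mol, that of the chloro member by +11.5 kcal/mol; the chloro member's barrier less the bromo member's makes a gap of +0.3 kcal/mol before the change and of +1.2 kcal/mol after, a move of 0.9 kcal/mol.

Taking the counted pairs of the class together, 312 pairs of 247 reactions, barriers move by 11.5 kcal/mol in the median, gaps by 0.4 kcal/mol, each taken without its sign; in eight of ten pairs the gap moves by 1.0 kcal/mol at most; 99 of the pairs have a gap that is called in electronic energy: in free energy the order is kept in 73 of these, turned round in none and too close to call in 26; the count holds this pair too.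

Where a further pair of the class comes in, take the gap in electronic energy as the estimate of the gap in free energy, usually to within 1.0 kcal/mol; a barrier by itself moves by 11.5 kcal/mol in the median, at least twice as far as a gap (0.4 kcal/mol); these numbers are on the change of the kind of energy alone, not on how true the harmonic treatment is.

For this pair the gap's move is 0.9 kcal/mol: within the 1.0 kcal/mol of eight in ten; in electronic energy the two are too close to call; in free energy the bromo member has the lower barrier.

How often such an estimate holds was counted on some computed cases of the class; for further cases it may hold less often.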